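`C[C:6](=[CH2:9])[O:4][CH2:7]/[CH:1]=[CH:5]/C`

Two bonds are at stake, C9-C5 and O4-C7: which one is made and which one broken in `C[C:6](=[CH2:9])[O:4][CH2:7]/[CH:1]=[CH:5]/C>>C[C:6]([CH2:9][C@@H:5](C)[CH:1]=[CH2:7])=[O:4]`? As drawn, from left to right, this step is a Claisen-type [3,3]-sigmatropic rearrangement of an allyl vinyl or allyl aryl ether, sulfide or amine. C9-C5 forms and O4-C7 breaks. What carries those atoms in the ether? O4 links C6 to C7. C6 also bears a methyl group and the double bond to C9, a methylene end, and C7 is a methylene carbon bonded to C1. C5 bears a methyl group and a hydrogen, and its trans double bond runs to C1. Now you redraw: C6-O4 rises to a double bond, C7-C1 rises to a double bond, C9-C6 drops to a single bond, and C1-C5 drops to a single bond. What do you get? A ketone with a methyl group on C6, and C9 as a methylene link to C5, a stereocentre bearing a methyl group, a hydrogen and the vinyl group of C1 and C7. At the saddle point the reacting atoms form a ring of six atoms, a chair. Every barrier here is an electronic energy at B3LYP-D3(BJ)/def2-SVP; each barrier stands above the reactant at its lowest located minimum; nothing was optimised in a solvent model: the gas-phase geometries are kept, and the energy in such a model is computed on them as they are. This step's barrier stands at 27.7 kcal/mol in the gas phase and at 26.7 kcal/mol in a conductor-like polarizable continuum model of toluene: a change of -1.0 kcal/mol. Across the 2,229 steps counted in this class, the shifts centre on a median of -0.6 kcal/mol, with eight of ten inside -1.1 kcal/mol to -0.1 kcal/mol; this step, itself counted, lies within that span. If a further step of this class is in question, the class's rule gives that step's barrier in the conductor-like model of toluene as the one in the gas phase less 0.6 kcal/mol; the margin on that is 0.5 kcal/mol, the span's greatest distance from the median; what the margin covers is the shift's spread among the counted steps, not a model's error; more than half of the median shift is margin here (0.5 kcal/mol of 0.6 kcal/mol): the direction carries to a further step, the size much less so. Worked through for this step, 27.7 kcal/mol less 0.6 kcal/mol equals 27.1 kcal/mol, beside 26.7 kcal/mol computed in the conductor-like model of toluene; the two lie 0.4 kcal/mol apart, inside the margin; the barrier in the gas phase, left as it is, lies 1.0 kcal/mol from the value computed in the conductor-like model of toluene.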